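The ring of atoms in which the bonds change holds five atoms at the saddle point, and the reaction as drawn shows which ones: `C/[C:9](CC#N)=[S+:3]\[O-:2].COC(=O)[CH:4]=[CH2:5]>>COC(=O)[C@H:4]1[C@@:9](C)(CC#N)[S:3][O:2][CH2:5]1`. The step drawn here, read from left to right, is a 1,3-dipolar cycloaddition of a sulfine (a thiocarbonyl oxide) to an alkene.

Take the left side one molecule at a time. The sulfine is `C/[C:9](CC#N)=[S+:3]\[O-:2]`. In it C9 is double-bonded to S3, and S3 carries O2. As drawn, S3 bears a plus charge and O2 a minus charge. C9 bears two carbon groups: a methyl group and a cyanomethyl group, whose cyano group stands one methylene away from C9. The alkene is methyl acrylate, `[CH2:5]=[CH:4]C(=O)OC`. Its inner carbon, C4, bears one hydrogen and the methyl ester group. Its methylene end, C5, bears two hydrogens and nothing else.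

Now go round the product, `COC(=O)[C@@H:4]1[CH2:5][O:2][S:3][C@:9]1(C)CC#N`. C9 is bonded to C4, so C9-C4 is a new bond, and it joins the sulfine carbon to the alkene carbon that holds the ester group. O2 is bonded to C5, so O2-C5 is the other new bond, and it joins the oxygen of the sulfine to the methylene end of the alkene. Two bonds form, and no bond is drawn as breaking. C9-S3 drops to a single bond. C4-C5 drops to a single bond. S3-O2 is drawn as a single line on both sides, and the plus and minus charges on S3 and O2 are gone from the drawn product.

Reading the product's ring from C4 gives C9, S3, O2, C5 and then C4 again: a five-membered ring in which sulfur and oxygen are neighbours. C9 now carries S3, C4, the methyl group and the cyanomethyl group, with no hydrogen. C4 keeps its hydrogen and its ester group. The three groups on the ring stand on C9 and C4, the two ends of the new carbon-carbon bond, while S3 and C5 carry none of them. Both C9 and C4 are drawn with a defined configuration. The transition state of this step is endo, with the ester's carbonyl group s-cis to the reacting C4-C5 double bond.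

At B3LYP-D3(BJ)/def2-SVP in the gas phase: electronic energies, counted from the complex of the two partners; a bond's progress is the share made of its change in Wiberg bond order between the path's two ends. This step's barrier is 18.5 kcal/mol and its reaction energy -30.2 kcal/mol. At the saddle point C9-C4 measures 2.39 Å (bond order 0.30) and O2-C5 measures 1.98 Å (bond order 0.42). On the mean the two forming bonds have come 37% of their way at the saddle point; the 299 steps of its class computed alike show a median of 37%, eight of ten between 33% and 39%: this step lies inside that span. Of these steps the half with a reaction energy of -30.6 kcal/mol or under has its saddle points at a median of 36%, the other half at 38%: in this class the bonds have come less far at the saddle points of the more downhill steps; this step is of the less downhill half. Its class beside two others computed alike, in the order of their median reaction energies; each gives that median and the median of how far the bonds have come at the saddle points: a 1,3-dipolar cycloaddition of a nitrone to an alkyne, 223 steps: -43.3 kcal/mol, 31%; this step's class, 299 steps: -30.6 kcal/mol, 37%; a [1,7]-sigmatropic hydrogen shift, 67 steps: -3.7 kcal/mol, 49%. Oxidised sulfur needs a larger basis than def2-SVP. With the geometries unchanged, a better level, ωB97M-V/def2-TZVP, gives this step a barrier of 25.9 kcal/mol and a reaction energy of -26.3 kcal/mol. At ωB97M-V/def2-TZVP the median reaction energy for this step's class would be about -27 kcal/mol in place of -30.6 kcal/mol.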